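The reaction as drawn is `CC(=O)N[C@H]1C[C@@H:4]2[CH:6]=[N:2][C@H:3]1[N:1]=[N:5]2>>CC(=O)N[C@H]1C[CH:4]=[CH:6][N:2]=[CH:3]1.[N:5]#[N:1]`. C3 carries N1 and N2, and its neighbour in the ring bears the acetamido group. C4 carries N5 and C6, and a methylene group stands next to it. C6 is joined to N2 by a double bond, and a nitrogen-nitrogen double bond between N1 and N5 bridges C3 and C4. The step drawn here, read from left to right, is a retro-Diels-Alder loss of dinitrogen from the bicyclic adduct of an azine and an alkene. Reading the two sides against each other, C4-N5 breaks and N1-C3 breaks. C4-C6 rises to a double bond, C3-N2 rises to a double bond, N2-C6 drops to a single bond, and N5-N1 rises to a triple bond.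

The forecaster reasoned that turning the nitrogen-nitrogen double bond into the triple bond of dinitrogen would carry the reaction energy. It expected the flattening of the ring into a conjugated system to add to that gain. The forecaster judged the loss of dinitrogen to be symmetry-allowed. It expected the incipient triple bond and the developing conjugation to stabilise the transition state.

How high, then, is the saddle point? Throughout, energies are given in electronic energy at ωB97M-V/def2-TZVP//B3LYP-D3(BJ)/def2-SVP in the gas phase, unless something else is named, and a barrier is counted from the reactant at its lowest located minimum. The calculation places the saddle point at a barrier of 10.9 kcal/mol in electronic energy above the reactant at its lowest located minimum at ωB97M-V/def2-TZVP//B3LYP-D3(BJ)/def2-SVP in the gas phase. On the height of this barrier, the blind forecast of 18.0 kcal/mol for the barrier in electronic energy above the reactant at its lowest located minimum at ωB97M-V/def2-TZVP//B3LYP-D3(BJ)/def2-SVP in the gas phase came out 7.1 kcal/mol too high.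

That figure is one of several valid descriptions of the same saddle point. With zero-point energy, the climb stands at a barrier of 9.0 kcal/mol in electronic energy with zero-point energy above the reactant at its lowest located minimum at ωB97M-V/def2-TZVP//B3LYP-D3(BJ)/def2-SVP in the gas phase. Enthalpy brings a barrier of 9.2 kcal/mol in enthalpy above the reactant at its lowest located minimum at ωB97M-V/def2-TZVP//B3LYP-D3(BJ)/def2-SVP in the gas phase. The free energy of activation is the difference in free energy between the saddle point and the reactant, the quantity that enters a rate expression. Here the saddle point lies at a barrier of 8.7 kcal/mol in free energy (harmonic, 1 atm) above the reactant at its lowest located minimum at ωB97M-V/def2-TZVP//B3LYP-D3(BJ)/def2-SVP in the gas phase. Applying both the low-mode treatment and the change of standard state yields a barrier of 8.7 kcal/mol in free energy (low modes after Grimme, 1 M) above the reactant at its lowest located minimum at ωB97M-V/def2-TZVP//B3LYP-D3(BJ)/def2-SVP in the gas phase.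

The choice of functional is the next variable. Keeping the structures of the saddle point and of the minima on both sides as B3LYP-D3(BJ)/def2-SVP gave them, the barrier in electronic energy above the reactant at its lowest located minimum in the gas phase is 7.4 kcal/mol at B3LYP-D3(BJ)/def2-SVP, 9.8 kcal/mol at M06-2X/6-311+G(d,p), 11.0 kcal/mol at PBE0-D3(BJ)/def2-SVP, 12.3 kcal/mol at ωB97X-D/def2-SVP and 10.9 kcal/mol at ωB97M-V/def2-TZVP.

The continuum media come last. For the first of them, going from the gas phase to the SMD (solvation model based on density) continuum model of toluene at B3LYP-D3(BJ)/def2-SVP, in electronic energy, raises the barrier, counted from the reactant at its lowest located minimum, by 1.2 kcal/mol. Lastly, going from the gas phase to the SMD (solvation model based on density) continuum model of acetonitrile at B3LYP-D3(BJ)/def2-SVP, in electronic energy, raises the barrier, counted from the reactant at its lowest located minimum, by 2.4 kcal/mol.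

The step leads to dinitrogen and the remaining ring. The path closes with a reaction energy of -35.1 kcal/mol in electronic energy between the minima at the two ends of the path at ωB97M-V/def2-TZVP//B3LYP-D3(BJ)/def2-SVP in the gas phase. Separation gives a reaction energy of -32.9 kcal/mol in electronic energy between the separate, relaxed molecules of the two sides at ωB97M-V/def2-TZVP//B3LYP-D3(BJ)/def2-SVP in the gas phase. The blind forecast of -55.0 kcal/mol for the reaction energy in electronic energy between the separate, relaxed molecules of the two sides at ωB97M-V/def2-TZVP//B3LYP-D3(BJ)/def2-SVP in the gas phase came out 22.1 kcal/mol too low.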